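On seeing the two structures, the forecaster thought of a dipole adding across an alkene to close a ring. The drawn molecules allow that reading. Partner A is `C[C:8]#[N+:6][O-:1]`, which bears O1, N6 and C8, and partner B is `C[C:7](C)=[CH:3]C=O`, which bears C3 and C7. In the product `C[C:8]1=[N:6][O:1][C:7](C)(C)[C@@H:3]1C=O` the atoms O1, N6, C8, C3 and C7 sit in one ring of five atoms. Two new bonds are needed for it: C8-C3 forms and O1-C7 forms. The bond C8-N6, drawn triple in partner A, drops to a double bond. The bond C3-C7, drawn double in partner B, drops to a single bond. C7 carries two methyl groups, C3 carries the aldehyde group, and C8 carries one methyl group.

How high would the barrier be? The forecaster reasoned that the aldehyde group should pull the empty orbital of the alkene down and so help the dipole to give electrons. It thought that the given pairing of ends would put the carbon end of the dipole at the position next to the aldehyde group, and mistakenly supposed that the polarisation of the alkene should help it less there; in fact the polarisation favours this pairing, which joins the nucleophilic end of the dipole, O1, to the electrophilic C7. From that mistaken premise the forecaster concluded that these two effects would partly cancel. The two methyl groups on C7 were expected to add a further cost at the new bond to oxygen. The barrier should then stand somewhat above that of an unencumbered addition of this kind.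

How long would the two new bonds be at the saddle point? The forecaster expected an uneven pair. The bond from C8 to C3 should be the more advanced one, and the bond from O1 to the doubly methylated C7 was expected to trail it at a greater distance.

Where on the path would the saddle point lie? The forecaster judged both of its distances to be intermediate between the separated molecules and the product. It concluded that the transition state would be central.

Now the calculation, beginning with geometry. In the optimised saddle point the reacting atoms form a ring of five atoms, with the aldehyde carbonyl group s-trans to the reacting C3-C7 double bond, and the vibrational analysis shows a single imaginary frequency of 426i cm-1. The carbon-carbon contact comes out as C8-C3 at 2.23 Å at the transition state. On this distance, the forecast of 2.20 Å for C8-C3 was 0.03 Å too short, which counts as a hit. The same bond is found as C8-C3 at 1.52 Å at the product end of the path.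

The question of the oxygen end is next. The optimised structure has O1-C7 at 2.18 Å at the transition state. The forecast of 2.45 Å for O1-C7 was 0.27 Å too long. Once the ring is closed, the calculation finds O1-C7 at 1.46 Å at the product end of the path.

What does the climb cost? A convention has to be fixed at this point: energies are given in electronic energy at ωB97M-V/def2-TZVP//B3LYP-D3(BJ)/def2-SVP in the gas phase, unless something else is named, and a barrier is counted from the separated molecules. The climb comes out as a 9.2 kcal/mol barrier in electronic energy above the separated molecules at ωB97M-V/def2-TZVP//B3LYP-D3(BJ)/def2-SVP in the gas phase. For the height of this step, the blind forecast of 13.5 kcal/mol for the barrier in electronic energy above the separated molecules at ωB97M-V/def2-TZVP//B3LYP-D3(BJ)/def2-SVP in the gas phase was 4.3 kcal/mol too high. The closed ring is reached with a reaction energy of -46.5 kcal/mol in electronic energy between the separate, relaxed molecules of the two sides at ωB97M-V/def2-TZVP//B3LYP-D3(BJ)/def2-SVP in the gas phase.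

How far have the bonds changed at the saddle point? For what comes next, the bond orders are of Wiberg's kind, in the IAO basis and the charges are IAO charges, at B3LYP-D3(BJ)/def2-SVP. Of the two new bonds, the bond order of C8-C3 at the transition state, 0.27, and that of O1-C7, 0.27, are about the same. The bonds of the starting molecules appear as C8-N6 with a bond order of 2.13 at the transition state, C3-C7 with a bond order of 1.46 and N6-O1 with a bond order of 1.35. Counted as progress, the two forming bonds have made 29% of their change in bond order on average. As to the place of the saddle point on the path, the blind forecast that the transition state would be central does not hold: the transition state is early.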